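Which groups sit on or next to the reacting atoms in `C[N+:7](C)([CH2-:1])[CH2:9][CH2:8]C#N>>C[N:7](C)[CH3:1].N#C[CH:8]=[CH2:9]`? As drawn, from left to right, this step is an alpha',beta elimination of a free ammonium ylide over five centres, the ylide carbon taking the beta hydrogen, giving an alkene and a tertiary amine. Take the left side first, and you find one molecule, `[CH2-:1][N+:7](C)(C)[CH2:9][CH2:8]C#N`. N7 stands at its centre with a formal plus charge, bearing two methyl groups, the methylene carbon C1 with its formal minus charge, and the methylene carbon C9. C9 is joined to C8, and C8 bears the cyano group and the hydrogen H8. And the right side? You have two molecules there: the tertiary amine `C[N:7](C)[CH3:1]` and the alkene `[CH2:9]=[CH:8]C#N`. Which bond is new? H8-C1 forms, making C1 a methyl group. Which bonds are gone? H8-C8 breaks, and C9-N7 breaks. N7 is left with three carbons, and both N7 and C1 are formally neutral. C8-C9 rises to a double bond.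

The geometries come from B3LYP-D3(BJ)/def2-SVP and stay the same at both levels; a reaction energy is the difference between the separate, relaxed molecules of the two sides; the energies are electronic, in the gas phase. From B3LYP/def2-SVP to B3LYP-D3(BJ)/def2-SVP this step's reaction energy goes from -48.9 kcal/mol to -41.3 kcal/mol; that is a shift of +7.6 kcal/mol. Over 34 counted steps of this class, the shift has a median of +7.7 kcal/mol, eight of ten from +6.8 kcal/mol to +7.9 kcal/mol; this step, one of those counted, lies inside that span. Given a further step of the class, add 7.7 kcal/mol to the value at B3LYP/def2-SVP, and the result estimates its reaction energy at B3LYP-D3(BJ)/def2-SVP, usually to within 0.9 kcal/mol, that span's farthest reach from its median; such a margin covers the move from one level to the other and says nothing of the error left at the second. Applied to this step, the rule turns -48.9 kcal/mol into -41.2 kcal/mol (plus 7.7 kcal/mol); the value computed at B3LYP-D3(BJ)/def2-SVP is -41.3 kcal/mol, a gap of 0.1 kcal/mol, inside the margin.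

How often such an estimate holds was counted on some computed cases of the class; for further cases it may hold less often.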